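`C[N+:6]([C-:4](c1ccc(C(F)(F)F)cc1)[CH:7]=[CH2:8])=[CH2:5]`

The position that varies is the group on C4, and twelve groups are tried there: 4-(trifluoromethyl)phenyl, 3-nitrophenyl, 4-methoxyphenyl, 4-acetylphenyl, phenyl, pentafluorophenyl, methyl, 4-nitrophenyl, 4-pyridyl, trimethylsilyl, chloro and tert-butyl. Everything else in the molecule stays fixed, so one drawing does for the whole set. With 4-(trifluoromethyl)phenyl it is `C[N+:6]([C-:4](c1ccc(C(F)(F)F)cc1)[CH:7]=[CH2:8])=[CH2:5]>>C[N:6]1[C:4](c2ccc(C(F)(F)F)cc2)=[CH:7][CH2:8][CH2:5]1`.

Go through the drawing atom by atom. The open chain runs C5, N6, C4, C7, C8, with a methyl group as the third substituent on N6. N6 carries the formal plus charge and C4 the formal minus charge. N6-C5 and C7-C8 are drawn double, and C5 and C8 are the two methylene ends of the chain. C5-C8 forms, and no bond breaks. C4-C7 rises to a double bond, N6-C5 drops to a single bond and C7-C8 drops to a single bond. Both formal charges are gone in the drawn product. That product is a five-membered ring with one nitrogen in it. Walking round it by label gives N6, C4, C7, C8, C5 and back to N6.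

Where is the variation? The group stays on C4 throughout. C4 is bonded to N6 and to C7, so the group sits on the middle atom of the chain and on neither end of the new bond C5-C8.

Now sort the groups by the atom bonded to C4. In ten of them that atom is carbon, in trimethylsilyl it is silicon, and in chloro it is chlorine itself. Eight of the ten are rings: phenyl with nothing on it; four phenyl rings with one group opposite the attachment point, namely 4-(trifluoromethyl)phenyl, 4-methoxyphenyl, 4-acetylphenyl and 4-nitrophenyl; 3-nitrophenyl, with its nitro group two ring atoms round from the attachment point; pentafluorophenyl, with fluorine on all five free ring carbons; and 4-pyridyl, with a ring nitrogen opposite the attachment point. The remaining two are methyl and tert-butyl, the latter a carbon bearing three methyl groups.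

Open questions for these notes: where does the transition state stand, what is the reaction energy for each group, how high is each barrier, and does the one change along with the other?

The saddle point comes first. Bond orders are Wiberg bond orders in the IAO basis, at B3LYP-D3(BJ)/def2-SVP. For the 4-(trifluoromethyl)phenyl group the optimised saddle point has C5-C8 measuring 2.45 Å at the transition state of the 4-(trifluoromethyl)phenyl member, and C5-C8 has made 31% of its change in bond order. Now tert-butyl: its structure has C5-C8 measuring 2.50 Å at the transition state of the tert-butyl member, and C5-C8 has made 25% of its change in bond order. Over the whole set, the transition state is early in all twelve members.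

Next, the two sides of the step, open reactant and closed ring. The level is ωB97M-V/def2-TZVP//B3LYP-D3(BJ)/def2-SVP in the gas phase and the energies are given in electronic energy, unless something else is named; a barrier is counted from the reactant at its lowest located minimum. What goes with each group on C4? Take them in the order of the opening line. The step carrying 4-(trifluoromethyl)phenyl has a reaction energy of -46.3 kcal/mol in electronic energy between the separate, relaxed molecules of the two sides at ωB97M-V/def2-TZVP//B3LYP-D3(BJ)/def2-SVP in the gas phase for the 4-(trifluoromethyl)phenyl member. Swap that for 3-nitrophenyl and the calculation has a reaction energy of -45.6 kcal/mol in electronic energy between the separate, relaxed molecules of the two sides at ωB97M-V/def2-TZVP//B3LYP-D3(BJ)/def2-SVP in the gas phase for the 3-nitrophenyl member. The 4-methoxyphenyl ring comes with a reaction energy of -47.0 kcal/mol in electronic energy between the separate, relaxed molecules of the two sides at ωB97M-V/def2-TZVP//B3LYP-D3(BJ)/def2-SVP in the gas phase for the 4-methoxyphenyl member. Then 4-acetylphenyl, with a reaction energy of -45.9 kcal/mol in electronic energy between the separate, relaxed molecules of the two sides at ωB97M-V/def2-TZVP//B3LYP-D3(BJ)/def2-SVP in the gas phase for the 4-acetylphenyl member. For the bare phenyl ring I note a reaction energy of -46.8 kcal/mol in electronic energy between the separate, relaxed molecules of the two sides at ωB97M-V/def2-TZVP//B3LYP-D3(BJ)/def2-SVP in the gas phase for the phenyl member. The pentafluorophenyl ring stands at a reaction energy of -43.3 kcal/mol in electronic energy between the separate, relaxed molecules of the two sides at ωB97M-V/def2-TZVP//B3LYP-D3(BJ)/def2-SVP in the gas phase for the pentafluorophenyl member. Back to a plain carbon group: methyl has a reaction energy of -46.1 kcal/mol in electronic energy between the separate, relaxed molecules of the two sides at ωB97M-V/def2-TZVP//B3LYP-D3(BJ)/def2-SVP in the gas phase for the methyl member. In 4-nitrophenyl, with the nitro group opposite the attachment point, the step has a reaction energy of -45.5 kcal/mol in electronic energy between the separate, relaxed molecules of the two sides at ωB97M-V/def2-TZVP//B3LYP-D3(BJ)/def2-SVP in the gas phase for the 4-nitrophenyl member. With a ring nitrogen in that place, 4-pyridyl has a reaction energy of -45.8 kcal/mol in electronic energy between the separate, relaxed molecules of the two sides at ωB97M-V/def2-TZVP//B3LYP-D3(BJ)/def2-SVP in the gas phase for the 4-pyridyl member. Silicon on C4, in trimethylsilyl, comes with a reaction energy of -47.3 kcal/mol in electronic energy between the separate, relaxed molecules of the two sides at ωB97M-V/def2-TZVP//B3LYP-D3(BJ)/def2-SVP in the gas phase for the trimethylsilyl member. Chlorine on C4 comes with a reaction energy of -45.3 kcal/mol in electronic energy between the separate, relaxed molecules of the two sides at ωB97M-V/def2-TZVP//B3LYP-D3(BJ)/def2-SVP in the gas phase for the chloro member. That leaves tert-butyl, with a reaction energy of -54.3 kcal/mol in electronic energy between the separate, relaxed molecules of the two sides at ωB97M-V/def2-TZVP//B3LYP-D3(BJ)/def2-SVP in the gas phase for the tert-butyl member.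

With all twelve reaction energies written down, the barriers can be set against them. Across the series the barrier in electronic energy above the reactant at its lowest located minimum at ωB97M-V/def2-TZVP//B3LYP-D3(BJ)/def2-SVP in the gas phase goes up as the reaction energy in electronic energy between the separate, relaxed molecules of the two sides at ωB97M-V/def2-TZVP//B3LYP-D3(BJ)/def2-SVP in the gas phase goes up. As a line: a line through the 12 members gives the barrier in electronic energy above the reactant at its lowest located minimum at ωB97M-V/def2-TZVP//B3LYP-D3(BJ)/def2-SVP in the gas phase a slope of 0.6 kcal/mol per kcal/mol against the reaction energy in electronic energy between the separate, relaxed molecules of the two sides at ωB97M-V/def2-TZVP//B3LYP-D3(BJ)/def2-SVP in the gas phase, with r squared 0.88 and a scatter of 0.5 kcal/mol. How does such a line do on a group left out of it? A line against the reaction energy in electronic energy between the separate, relaxed molecules of the two sides at ωB97M-V/def2-TZVP//B3LYP-D3(BJ)/def2-SVP in the gas phase that was fitted without the tert-butyl member puts the barrier in electronic energy above the reactant at its lowest located minimum at ωB97M-V/def2-TZVP//B3LYP-D3(BJ)/def2-SVP in the gas phase of that member at 4.8 kcal/mol, which came out 0.1 kcal/mol too high.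

Now the barriers themselves, in pairs, in the order of the opening line. For the first pair of ring groups, the barrier in electronic energy above the reactant at its lowest located minimum at ωB97M-V/def2-TZVP//B3LYP-D3(BJ)/def2-SVP in the gas phase for the 4-(trifluoromethyl)phenyl member, 9.1 kcal/mol, and that for the 3-nitrophenyl member, 9.9 kcal/mol, are about the same. Oxygen sits in both groups of the next pair, and the barrier in electronic energy above the reactant at its lowest located minimum at ωB97M-V/def2-TZVP//B3LYP-D3(BJ)/def2-SVP in the gas phase for the 4-methoxyphenyl member, 8.7 kcal/mol, and that for the 4-acetylphenyl member, 9.3 kcal/mol, are about the same. Phenyl and pentafluorophenyl differ at five ring carbons, and the barrier in electronic energy above the reactant at its lowest located minimum at ωB97M-V/def2-TZVP//B3LYP-D3(BJ)/def2-SVP in the gas phase for the phenyl member, 8.8 kcal/mol, is lower than that for the pentafluorophenyl member, 10.8 kcal/mol. A plain methyl group against a substituted ring: the barrier in electronic energy above the reactant at its lowest located minimum at ωB97M-V/def2-TZVP//B3LYP-D3(BJ)/def2-SVP in the gas phase for the 4-nitrophenyl member, 9.6 kcal/mol, is lower than that for the methyl member, 11.0 kcal/mol. The next pair sets the ring nitrogen beside the silicon group, and the barrier in electronic energy above the reactant at its lowest located minimum at ωB97M-V/def2-TZVP//B3LYP-D3(BJ)/def2-SVP in the gas phase for the 4-pyridyl member, 9.1 kcal/mol, and that for the trimethylsilyl member, 8.5 kcal/mol, are about the same. With chlorine on C4 the step has a barrier of 10.2 kcal/mol in electronic energy above the reactant at its lowest located minimum at ωB97M-V/def2-TZVP//B3LYP-D3(BJ)/def2-SVP in the gas phase for the chloro member. For the group still open, the lowest barrier in electronic energy above the reactant at its lowest located minimum at ωB97M-V/def2-TZVP//B3LYP-D3(BJ)/def2-SVP in the gas phase in the series is 4.7 kcal/mol, for the tert-butyl member. The twelve barriers span a range of 6.3 kcal/mol between the lowest and the highest value of the barrier in electronic energy above the reactant at its lowest located minimum at ωB97M-V/def2-TZVP//B3LYP-D3(BJ)/def2-SVP in the gas phase in the series.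

Does the reaction energy go along with the barrier here?

Among the twelve members, in every pair that differs in both, the lower barrier in electronic energy above the reactant at its lowest located minimum at ωB97M-V/def2-TZVP//B3LYP-D3(BJ)/def2-SVP in the gas phase goes with the lower reaction energy between the separate, relaxed molecules of the two sides; in nine further pairs the barrier differs though the reaction energy does not.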